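In `COc1ccc[c:3]([N:5]=[N+:1]=[N-:2])[n:7]1` the azide atoms N5, N1 and N2 stand on the ring carbon C3, and C3 is bonded to the ring nitrogen N7. The closure is drawn as `COc1ccc[c:3]([N:5]=[N+:1]=[N-:2])[n:7]1>>COc1ccc[c:3]2[n:5][n:1][n:2][n:7]12`. One bond forms, N7-N2, from the ring nitrogen to the terminal azide nitrogen. A second ring is thereby fused onto the pyridine, and both C3 and N7 belong to both rings. The methoxy group of this member stands on the other ring carbon bonded to N7. The second member, `[N-:2]=[N+:1]=[N:5][c:3]1cccc(-c2ccoc2)[n:7]1`, carries the same azide on the same carbon and a 3-furyl group in place of the methoxy group. Nothing else differs between the two molecules. The changed group therefore sits on no reacting atom, but next to N7, an atom that gains a bond.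

From the structures, the forecaster reasoned that N7 would give up lone-pair density to the new bond and take on positive character. It expected any group feeding electron density onto N7 to lower the barrier. A methoxy oxygen on the neighbouring carbon was expected to push its lone-pair density directly onto N7. Its inductive withdrawal was thought to be weaker at the transition state. The 3-furyl group should donate less strongly and less directly, and the forecaster mistakenly thought it would have to twist to stay conjugated with the pyridine, though conjugation is best with the rings coplanar. The forecaster concluded that the methoxy member would have the lower barrier, and it guessed a size for the gap.

Energies are given in electronic energy at ωB97M-V/def2-TZVP//B3LYP-D3(BJ)/def2-SVP in the gas phase and a barrier is counted from the reactant at its lowest located minimum, unless something else is named. As to the order of the two barriers, the blind forecast that the methoxy member would have the lower barrier does not hold: the barrier in electronic energy above the reactant at its lowest located minimum at ωB97M-V/def2-TZVP//B3LYP-D3(BJ)/def2-SVP in the gas phase for the 3-furyl member, 19.5 kcal/mol, is lower than that for the methoxy member, 22.7 kcal/mol. The blind forecast of 1.5 kcal/mol for the gap by which the methoxy member would lie below the other, both barriers taken in electronic energy above the reactant at its lowest located minimum at ωB97M-V/def2-TZVP//B3LYP-D3(BJ)/def2-SVP in the gas phase, came out 4.7 kcal/mol too large. Between the two members, the barrier in electronic energy above the reactant at its lowest located minimum at ωB97M-V/def2-TZVP//B3LYP-D3(BJ)/def2-SVP in the gas phase of the methoxy member lies 3.2 kcal/mol above that of the 3-furyl member.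

The transition states come next, and by bond order is meant the Wiberg bond order in the IAO basis, by charge the IAO charge, at B3LYP-D3(BJ)/def2-SVP. The bond to ask about is N7-N2, which forms at the atom next to the changed group. The share of its change in bond order that N7-N2 has made at the transition state of the methoxy member, 44%, is larger than that at the transition state of the 3-furyl member, 36%. As for the place of each saddle point on its path, the transition state of the methoxy member is central, and the transition state of the 3-furyl member is early. On the two atoms of the new bond, the two members are about the same in the charge on N7 and the charge on N2, all at the transition state.

The step ends at `COc1cccc2nnnn12` for one member and at `c1cc(-c2ccoc2)n2nnnc2c1` for the other, and the reaction energy in electronic energy between the reactant and the product, each at its lowest located minimum at ωB97M-V/def2-TZVP//B3LYP-D3(BJ)/def2-SVP in the gas phase for the methoxy member, 3.7 kcal/mol, is higher than that for the 3-furyl member, -4.7 kcal/mol. With the method of the geometries, the barrier in electronic energy above the reactant at its lowest located minimum at B3LYP-D3(BJ)/def2-SVP in the gas phase for the methoxy member, 23.6 kcal/mol, is higher than that for the 3-furyl member, 19.6 kcal/mol.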